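`N[O:6][CH2:7][O:3][CH:4]=O`

A: The bonds change in a ring of four atoms at the saddle point: O6, C7, O3 and C4. The reactant is `N[O:6][CH2:7][O:3][CH:4]=O`. The methylene carbon C7 is bonded to two oxygens, O6 on the aminooxy side and O3 on the formate side.

B: And what leaves?

A: Formaldehyde, `[O:3]=[CH2:7]`. C7-O6 breaks and C4-O3 breaks. C7-O3 rises to a double bond. C4-O6 forms, which hands the formyl carbon over to the aminooxy oxygen and gives `N[O:6][CH:4]=O`. The whole step is `N[O:6][CH2:7][O:3][CH:4]=O>>[O:3]=[CH2:7].N[O:6][CH:4]=O`.

B: One molecule goes in and two come out. At which level were the saddle point and the minima on both sides optimised?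

A: At B3LYP-D3(BJ)/def2-SVP, in the gas phase. Every other level is a single point on those structures.

B: Then my questions are these. How high is the barrier at each of the other levels? How far does each number lie from that of the geometry's own level? State your convention before any energy.

A: Here it is: what follows is electronic energy at B3LYP-D3(BJ)/def2-SVP in the gas phase wherever nothing else is named, with each barrier counted from the minimum at the reactant end of the path. The optimisation itself yields a 53.0 kcal/mol barrier in electronic energy above the minimum at the reactant end of the path at B3LYP-D3(BJ)/def2-SVP in the gas phase.

B: Take the same method without its correction term next.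

A: There the calculation finds a 53.5 kcal/mol barrier in electronic energy above the minimum at the reactant end of the path at B3LYP/def2-SVP//B3LYP-D3(BJ)/def2-SVP in the gas phase.

B: And the two levels with the other basis set?

A: One of them comes out with a 56.3 kcal/mol barrier in electronic energy above the minimum at the reactant end of the path at M06-2X/def2-TZVP//B3LYP-D3(BJ)/def2-SVP in the gas phase. The other has a 53.4 kcal/mol barrier in electronic energy above the minimum at the reactant end of the path at ωB97M-V/def2-TZVP//B3LYP-D3(BJ)/def2-SVP in the gas phase.

B: Now the reaction energies, in the same order.

A: At the geometry's own level the step has a 13.1 kcal/mol reaction energy in electronic energy between the minima at the two ends of the path at B3LYP-D3(BJ)/def2-SVP in the gas phase. Next comes a 12.5 kcal/mol reaction energy in electronic energy between the minima at the two ends of the path at B3LYP/def2-SVP//B3LYP-D3(BJ)/def2-SVP in the gas phase. Then there is a 14.5 kcal/mol reaction energy in electronic energy between the minima at the two ends of the path at M06-2X/def2-TZVP//B3LYP-D3(BJ)/def2-SVP in the gas phase. The series closes with a 12.5 kcal/mol reaction energy in electronic energy between the minima at the two ends of the path at ωB97M-V/def2-TZVP//B3LYP-D3(BJ)/def2-SVP in the gas phase.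

B: Back to the barrier. What are the shifts against the geometry's own level?

A: In the order as before, set against B3LYP-D3(BJ)/def2-SVP, B3LYP/def2-SVP//B3LYP-D3(BJ)/def2-SVP moves the barrier, counted from the minimum at the reactant end of the path, by 0.5 kcal/mol, which counts as about the same, both in electronic energy in the gas phase.

B: And the third level?

A: Set against B3LYP-D3(BJ)/def2-SVP, M06-2X/def2-TZVP//B3LYP-D3(BJ)/def2-SVP raises the barrier, counted from the minimum at the reactant end of the path, by 3.3 kcal/mol, both in electronic energy in the gas phase.

B: That leaves one level.

A: Set against B3LYP-D3(BJ)/def2-SVP, ωB97M-V/def2-TZVP//B3LYP-D3(BJ)/def2-SVP moves the barrier, counted from the minimum at the reactant end of the path, by 0.4 kcal/mol, which counts as about the same, both in electronic energy in the gas phase.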